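`[H]/N=[CH:7]\[C:1](=C)C.N[NH2:5]`

Which bonds change in the reaction of an imine with hydrazine, and how high is the barrier of the step? The ring of reacting atoms at the saddle point has four members, C1, C7, N5 and H5, and it belongs to this reaction: `[H]/N=[CH:7]\[C:1](=C)C.N[NH2:5]>>C=[CH:1]C.[H]/N=[CH:7]\[NH:5]N`. This step is classed by the bonds that change in it: a carbon-hydrogen bond forms, a carbon-nitrogen bond forms, a carbon-carbon bond breaks and a hydrogen-nitrogen bond breaks; the other members are steps that start from two molecules, taken from a public data set and computed anew, that share this pattern. In the steps of one class the same bonds change and the same ones share an atom; the members have at most 10 non-hydrogen atoms. In the imine, C7 is the imine carbon: it carries one hydrogen, a double bond to a nitrogen that bears one hydrogen of its own, and a single bond to C1. C1 is an alkene carbon with a methyl group, a double bond to a terminal methylene group and the single bond to C7, and it bears no hydrogen. Hydrazine consists of two nitrogens joined by a single bond, with two hydrogens on each. N5 is one of these nitrogens, and H5 is one of its two hydrogens. All atoms are uncharged as drawn. The step breaks C1-C7 and N5-H5. New in the products are the bonds C1-H5 and C7-N5: C1 now bears the former H5 and is an alkene carbon of propene, and C7 now bears N5 and is the carbon of an amidine with an amino group on N5. One level throughout, B3LYP-D3(BJ)/def2-SVP, geometries and harmonic frequencies included; 298.15 K, ideal gases at 1 atm each; in this class two molecules meet at the saddle point; each barrier is taken from the separated molecules. To reach a free energy of activation the electronic barrier is corrected for zero-point energy, for thermal enthalpy and, through minus the temperature times its change, for entropy. In free energy the barrier of this step reads 77.9 kcal/mol, in electronic energy 69.7 kcal/mol: they differ by the correction, +8.2 kcal/mol. At the saddle point the two partners travel and tumble as one body; the free motion that is lost shows in the entropy term, +10.6 kcal/mol by itself. 88 steps of the class are counted: their median correction is +9.7 kcal/mol, and four of five run from +8.3 kcal/mol to +11.2 kcal/mol; this step's correction lies under that range. A margin of 1.5 kcal/mol around the electronic barrier plus 9.7 kcal/mol took in at least four in five of these steps: keep it for a further step. Applied here the rule yields 79.4 kcal/mol, the calculation 77.9 kcal/mol; that leaves 1.5 kcal/mol, which is inside the margin; the margin is the greater distance from the median to an end of the range, so a step past the end nearer the median may still fall inside it. B3LYP-D3(BJ)/def2-SVP puts this step's electronic barrier too low: on the same geometries ωB97M-V/def2-TZVP gives 77.6 kcal/mol.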